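At the reactant end of the path stand two molecules, and their drawn structures are the place to begin. One is `Cl[C:8]#[N+:9][O-:7]`: a chlorine atom on C8, a triple bond from C8 to N9, and O7 on N9, with a positive formal charge on N9 and a negative one on O7. The other is `CC[CH:3]=[S:5]`: an ethyl group and one hydrogen on C3, and a double bond from C3 to S5. The whole step, as drawn, is `Cl[C:8]#[N+:9][O-:7].CC[CH:3]=[S:5]>>CC[C@H:3]1[O:7][N:9]=[C:8](Cl)[S:5]1`. The step drawn here, read from left to right, is a 1,3-dipolar cycloaddition of a nitrile oxide to a thiocarbonyl group.

The changes in bonding can be read off the drawing. The drawn product is a five-membered ring, and walking round it gives C3, O7, N9, C8 and S5, with S5 joined back to C3. Two bonds form: C8-S5 joins the sulfur to the carbon that carries chlorine, and O7-C3 joins the oxygen to the carbon that carries the ethyl group. S5-C3 drops to a single bond. C8-N9 stands as a double bond in the ring, and O7-N9 is drawn as a single bond on both sides.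

What stays open is where the transition state lies, how high it stands, and how far C8-S5 and O7-C3 have come there. The level is B3LYP-D3(BJ)/def2-SVP in the gas phase and the energies are given in electronic energy, unless something else is named; a barrier is counted from the complex of the two partners. By bond order is meant the Wiberg bond order in the IAO basis. The path runs in one stage.

Where on the path does the transition state lie? The transition state comes at 25% of the stretch of the path in which the bonds change. The two bonds to read there are C8-S5 and O7-C3: at 25% of the stretch of the path in which the bonds change the electronic energy at B3LYP-D3(BJ)/def2-SVP in the gas phase is 3.2 kcal/mol above the complex of the two partners, with C8-S5 at 2.56 Å (bond order 0.20), O7-C3 at 2.47 Å (0.16).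

How high does the barrier stand? The climb comes out as a barrier of 3.2 kcal/mol in electronic energy above the complex of the two partners at B3LYP-D3(BJ)/def2-SVP in the gas phase, and a barrier of 5.5 kcal/mol in electronic energy above the complex of the two partners at ωB97M-V/def2-TZVP//B3LYP-D3(BJ)/def2-SVP in the gas phase stands beside it.

How far have C8-S5 and O7-C3 come at the transition state, counted in bond order? The two forming bonds have made 17% of their change in bond order at the transition state, on average: by that measure (under 40% early, over 60% late) it is early; where it lies on the way, in per cent of the stretch, is another measure.

The atoms to watch next are S5, C8, O7 and C3, the four that carry the new ring bonds: at 99% of the stretch of the path in which the bonds change the electronic energy at B3LYP-D3(BJ)/def2-SVP in the gas phase is 39.7 kcal/mol below the complex of the two partners, with C8-S5 at 1.86 Å (bond order 0.98), O7-C3 at 1.49 Å (0.90). At 99% of that stretch the path is not yet at its end: the energy there lies 4.7 kcal/mol above the minimum at the product end of the path. Over the path as a whole, the calculation finds a reaction energy in electronic energy between the minima at the two ends of the path at B3LYP-D3(BJ)/def2-SVP in the gas phase that comes to -44.4 kcal/mol. For steps of this kind the more reliable ωB97M-V/def2-TZVP puts the reaction energy about 10 kcal/mol lower than B3LYP-D3(BJ)/def2-SVP does, which would make it about -54 kcal/mol for this step.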